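Reacting atoms as drawn, for later me: `COc1ccc([SiH2:2][C:4](C)=[O:3])cc1>>COc1ccc([SiH2:2][O:3][C:4]C)cc1`. Si2 carries two hydrogens and a benzene ring with a methoxy group para to silicon; its neighbour C4 carries a methyl group and the doubly bonded O3. The step drawn here, read from left to right, is a 1,2-shift of silicon from carbon to oxygen in an acylsilane. In the reactant, Si2 is bonded straight to the carbonyl carbon C4, and O3 is a terminal oxygen with C4 as its one neighbour. At silicon, Si2-O3 forms and Si2-C4 breaks. C4-O3 drops to a single bond. In the product O3 bridges Si2 and C4, and the chain leading away from the ring reads silicon, oxygen, carbon, methyl. C4 has two neighbours there, O3 and the methyl carbon, and bears no hydrogen: the product is a carbene as drawn. Neither side carries a formal charge, and the two species are isomers. Barriers are heights above the reactant at its lowest located minimum; the geometries are those optimised in the gas phase, and a solvent model enters by single-point energies on them; all barriers rest on electronic energies from B3LYP-D3(BJ)/def2-SVP. This step's barrier is 35.0 kcal/mol in the gas phase and 35.7 kcal/mol in a conductor-like polarizable continuum model of acetonitrile: the change of medium shifts the barrier by +0.7 kcal/mol. Taking the 105 counted steps of the class together, eight of ten shifts lie from +0.2 kcal/mol to +1.7 kcal/mol, around a median of +1.0 kcal/mol; this step, itself counted, lies within that span. When a further step of the class is taken up, add 1.0 kcal/mol to the value in the gas phase, and the result estimates that step's barrier in the conductor-like model of acetonitrile, in most cases within 0.8 kcal/mol, the farthest that the span runs from its median; the margin tells how well the one medium's barrier can stand in for the other's, nothing on the continuum model's accuracy; the margin of this class is larger than half of its median shift (0.8 kcal/mol against 1.0 kcal/mol): in eight of ten counted steps the barrier shifts the same way, by +0.2 kcal/mol at one end and +1.7 kcal/mol at the other. Worked through for this step, 35.0 kcal/mol plus 1.0 kcal/mol equals 36.0 kcal/mol; the barrier computed in the conductor-like model of acetonitrile is 35.7 kcal/mol, and that leaves 0.3 kcal/mol, inside the margin; the barrier in the gas phase, left as it is, lies 0.7 kcal/mol from the value computed in the conductor-like model of acetonitrile.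

How often such an estimate holds was counted on some computed cases of the class; for further cases it may hold less often.

On the same geometries the more reliable ωB97M-V/def2-TZVP gives this step a gas-phase barrier of 27.5 kcal/mol.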